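How does this open chain with its trifluoromethyl group become two fused rings, bond by bond?

Start with the drawing, reactant on the left and product on the right: `FC(F)(F)/[C:7](=[CH:5]\CCC[CH:6]=[CH2:8])[CH:9]=[CH2:3]>>FC(F)(F)[C:7]1=[CH:9][CH2:3][CH2:8][C@@H:6]2CCC[C@H:5]21`. Take the reactant. C7 carries the trifluoromethyl group. C7 is double-bonded to C5 and singly bonded to C9, and C9 is double-bonded to C3, a methylene end. So the four carbons C3, C9, C7 and C5 make a run of two double bonds with a single bond in the middle. The trifluoromethyl group therefore stands on an inner carbon of that run, right next to C5. C5 also carries one hydrogen and a chain of three methylene groups. That chain ends at C6, which carries one hydrogen and is double-bonded to C8, a second methylene end.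

Now the product side. Two bonds form: C5-C6 and C3-C8. C7-C9 rises to a double bond, and C5-C7, C9-C3 and C6-C8 each drops to a single bond. The trifluoromethyl group stays on C7. The product as drawn holds a five-membered ring and a six-membered ring that share one bond. The three methylene groups of the chain sit in the five-membered ring.

The step drawn here, read from left to right, is an intramolecular Diels-Alder reaction.

Now the path. Unless something else is named, barriers are counted from the minimum at the reactant end of the path and given in electronic energy, in the gas phase, at B3LYP-D3(BJ)/def2-SVP, and the bond orders are of Wiberg's kind, in the IAO basis. Keep your eye on C5-C6 and C3-C8. 26% of the way along the stretch of the path in which the bonds change, the electronic energy at B3LYP-D3(BJ)/def2-SVP in the gas phase lies 13.6 kcal/mol above the minimum at the reactant end of the path; C5-C6 measures 2.42 Å (bond order 0.15), C3-C8 measures 2.50 Å (0.14).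

Where does the transition state lie? The transition state is reached at 46% of the stretch of the path in which the bonds change. The climb to it comes out as a barrier that comes to 17.5 kcal/mol above the minimum at the reactant end of the path, in electronic energy at B3LYP-D3(BJ)/def2-SVP in the gas phase. Beside that stands a barrier that comes to 22.0 kcal/mol above the minimum at the reactant end of the path, in electronic energy at ωB97M-V/def2-TZVP//B3LYP-D3(BJ)/def2-SVP in the gas phase. The ring fusion at this saddle point is trans.

How far have the bond changes come there? Judged by how far the bond changes have come at the transition state, 36% on average (under 40% early, over 60% late), the transition state is early; the per cent of the stretch says where it lies on the way, which is another measure. Is one of C5-C6 and C3-C8 further on at that saddle point? At the transition state, C3-C8 and C5-C6 are about equally far along. And along the whole stretch, do these two bonds change together or one after the other? Along the path C3-C8 and C5-C6 change together. The path has a single stage.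

Return to C5-C6 and C3-C8. 74% of the way along the stretch of the path in which the bonds change, the electronic energy at B3LYP-D3(BJ)/def2-SVP in the gas phase lies 2.1 kcal/mol above the minimum at the reactant end of the path; C5-C6 measures 1.92 Å (bond order 0.75), C3-C8 measures 1.95 Å (0.80). The path goes on beyond the point at 74% of that stretch: the energy there is still 41.8 kcal/mol above the minimum at the product end of the path. The step has a reaction energy that comes to -39.7 kcal/mol between the minima at the two ends of the path, in electronic energy at B3LYP-D3(BJ)/def2-SVP in the gas phase.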